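`CC(C)(C)[C:3]#[CH:7].C[S:1][OH:5]`

C3-H5 and C7-S1 have to form and O5-H5 has to break in `CC(C)(C)[C:3]#[CH:7].C[S:1][OH:5]>>CC(C)(C)/[CH:3]=[CH:7]/[S@:1](C)=[O:5]`. The step drawn here, read from left to right, is a syn addition of a sulfenic acid to an alkyne over five centres, giving the vinyl sulfoxide.

I read the atoms off one by one. S1 carries a methyl group and O5, and O5 carries H5. C3 holds the tert-butyl group, and C7 is the terminal alkyne carbon. So H5 has to travel from O5 to C3, while S1 bonds to C7. C7 keeps its own hydrogen and C3 picks up H5, so each alkyne carbon ends with one hydrogen. C3 and C7 are joined by a triple bond on the left and a double bond on the right. O5 stays on S1 as the sulfoxide oxygen, and S1-O5 goes from a single to a double bond. I count the centres: C3, C7, S1, O5 and H5. That makes five.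

Now I need an energy. The saddle point and the minima on both sides were optimised at B3LYP-D3(BJ)/def2-SVP in the gas phase. Every other level is a single point on those structures. Two things are open. How high is this saddle point? And how far does its number differ from level to level?

The setting, unless another is named: electronic energy, B3LYP-D3(BJ)/def2-SVP, the gas phase, with a barrier measured from the separated molecules. The optimisation level itself gives me a barrier of 9.5 kcal/mol in electronic energy above the separated molecules at B3LYP-D3(BJ)/def2-SVP in the gas phase. Now the single points, one level at a time. I begin with a barrier of 15.4 kcal/mol in electronic energy above the separated molecules at B3LYP/def2-SVP//B3LYP-D3(BJ)/def2-SVP in the gas phase. Then I write down a barrier of 11.3 kcal/mol in electronic energy above the separated molecules at B3LYP-D3(BJ)/def2-TZVP//B3LYP-D3(BJ)/def2-SVP in the gas phase. My next entry is a barrier of 7.8 kcal/mol in electronic energy above the separated molecules at PBE0-D3(BJ)/def2-TZVP//B3LYP-D3(BJ)/def2-SVP in the gas phase. The list closes with a barrier of 15.2 kcal/mol in electronic energy above the separated molecules at M06-2X/6-31G(d)//B3LYP-D3(BJ)/def2-SVP in the gas phase.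

What about the two ends of the path? I keep the same order of levels. The calculation starts with a -25.9 kcal/mol reaction energy in electronic energy between the separate, relaxed molecules of the two sides at B3LYP-D3(BJ)/def2-SVP in the gas phase. Beside it I put a -19.8 kcal/mol reaction energy in electronic energy between the separate, relaxed molecules of the two sides at B3LYP/def2-SVP//B3LYP-D3(BJ)/def2-SVP in the gas phase. Then comes a -32.1 kcal/mol reaction energy in electronic energy between the separate, relaxed molecules of the two sides at B3LYP-D3(BJ)/def2-TZVP//B3LYP-D3(BJ)/def2-SVP in the gas phase. My next line holds a -37.5 kcal/mol reaction energy in electronic energy between the separate, relaxed molecules of the two sides at PBE0-D3(BJ)/def2-TZVP//B3LYP-D3(BJ)/def2-SVP in the gas phase. I finish this list with a -25.8 kcal/mol reaction energy in electronic energy between the separate, relaxed molecules of the two sides at M06-2X/6-31G(d)//B3LYP-D3(BJ)/def2-SVP in the gas phase.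

Now I set the barriers against the geometry's own level, one at a time. I start with the dispersion term. At B3LYP-D3(BJ)/def2-SVP, in electronic energy, the D3(BJ) dispersion term lowers the barrier, counted from the separated molecules, by 5.9 kcal/mol. I take the next level on my list. With B3LYP-D3(BJ)/def2-SVP as the reference, B3LYP-D3(BJ)/def2-TZVP//B3LYP-D3(BJ)/def2-SVP gives a barrier, counted from the separated molecules, that is 1.8 kcal/mol higher, in electronic energy in the gas phase. One more level with a dispersion term stands in line. With B3LYP-D3(BJ)/def2-SVP as the reference, PBE0-D3(BJ)/def2-TZVP//B3LYP-D3(BJ)/def2-SVP gives a barrier, counted from the separated molecules, that is 1.7 kcal/mol lower, in electronic energy in the gas phase. One level remains. With B3LYP-D3(BJ)/def2-SVP as the reference, M06-2X/6-31G(d)//B3LYP-D3(BJ)/def2-SVP gives a barrier, counted from the separated molecules, that is 5.7 kcal/mol higher, in electronic energy in the gas phase.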